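Let us look at the groups on the reacting atoms in what we have drawn on the board: `CC[C:3]#[N+:2][O-:9].COC[C:7]#[CH:6]>>CC[c:3]1[n:2][o:9][cH:6][c:7]1COC`. In the left-hand molecule an ethyl group sits on C3. C3 is triply bonded to N2, N2 carries a formal positive charge, and O9, bonded to N2, carries a formal negative charge. We read a chain of three atoms there, with a carbon at one end and an oxygen at the other. In the partner, which is uncharged as drawn, C7 bears a methoxymethyl group, and the ether oxygen of that group stands one carbon away from C7. C6 is triply bonded to C7 and bears a hydrogen. Neither molecule on the left holds a ring.

The step drawn here, read from left to right, is a 1,3-dipolar cycloaddition of a nitrile oxide to an alkyne.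

The molecule on the right of the arrow holds a ring of five atoms. Going round it we meet C3, N2, O9, C6 and C7. The ethyl group stays on C3, the methoxymethyl group stays on C7, and the hydrogen stays on C6. Two bonds form, C3-C7 and O9-C6. The carbon with the ethyl group ends up next to the carbon with the methoxymethyl group, and the carbon with the hydrogen ends up joined to oxygen. The other ring bonds, C3-N2, N2-O9 and C7-C6, come from bonds already present on the left. We follow the two new bonds along the path, from the reactant end to the product end.

To keep our numbers straight, unless something else is named, an energy here is an electronic energy at B3LYP-D3(BJ)/def2-SVP in the gas phase, and a barrier is counted from the complex of the two partners. For the bonds, by bond order is meant the Wiberg bond order in the IAO basis.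

We look at the pairs C3 with C7 and O9 with C6. 3% of the way along the stretch of the path in which the bonds change the electronic energy at B3LYP-D3(BJ)/def2-SVP in the gas phase lies 12.1 kcal/mol above the complex of the two partners; C3-C7 measures 2.54 Å (bond order 0.07), O9-C6 measures 2.49 Å (0.07).

Where does the transition state lie? The transition state lies at 26% of the stretch of the path in which the bonds change.

How high does it stand? The climb to it comes out as a 17.2 kcal/mol barrier in electronic energy above the complex of the two partners at B3LYP-D3(BJ)/def2-SVP in the gas phase. Beside that figure stands a 19.9 kcal/mol barrier in electronic energy above the complex of the two partners at ωB97M-V/def2-TZVP//B3LYP-D3(BJ)/def2-SVP in the gas phase.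

How far have the bond changes come at the transition state? Judged by how far the bond changes have come at the transition state, 20% on average (under 40% early, over 60% late), the transition state is early; the per cent of the stretch says where it lies on the way, which is another measure. The path runs in one stage.

We go on along the path and read C3-C7 and O9-C6 once more. 96% of the way along the stretch of the path in which the bonds change the electronic energy at B3LYP-D3(BJ)/def2-SVP in the gas phase lies 60.8 kcal/mol below the complex of the two partners; C3-C7 measures 1.51 Å (bond order 1.13), O9-C6 measures 1.49 Å (1.04).

The point at 96% of that stretch is not the path's end: its energy stands 13.1 kcal/mol above the minimum at the product end of the path. For the step as a whole the calculation finds a -73.9 kcal/mol reaction energy in electronic energy between the minima at the two ends of the path at B3LYP-D3(BJ)/def2-SVP in the gas phase.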